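What actually happens to the bonds in this step: `[c:4]1(C[C@H]2[C@@]3([C@@H](C(C)([C@H](CC3)Br)C)CCC2=C)C)c(cc([c:9]([O:7][CH2:2][CH:10]=[CH2:3])[cH:6]1)C=O)O>>C=C1[C@H]([C@]2(C)[C@@H](C(C)(C)[C@@H](Br)CC2)CC1)C[C:4]1=C(O)C=C([C:9](=[O:7])[C@@H:6]1[CH2:3][CH:10]=[CH2:2])C=O`?

Begin with the atoms as drawn. C6 is a ring carbon bearing one hydrogen, and it sits between C4 and C9. C9 carries the ether oxygen O7, and O7 carries the allyl chain, with C2 bonded to oxygen, C10 in the middle and C3 at the terminal alkene carbon. C4 carries a methylene link to the ring system that holds the bromine. The ring carbon beside C4 bears a hydroxyl group, and the ring carbon beside C9 bears the aldehyde group.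

Now compare the two sides. C3-C6 forms, and C2-O7 breaks. O7-C9 turns into a double bond, and C10-C2 becomes double. C3-C10 becomes single, and C9-C6 and C6-C4 each drop to a single bond. In the product, C6 carries its hydrogen and the chain, now attached through C3.

The drawing shows a Claisen rearrangement of an allyl aryl ether.

How long are the two bonds that form and break at the saddle point? The optimised reactant has C2-O7 of length 1.44 Å at the path's reactant end. The optimised saddle point shows a C3-C6 length of 2.14 Å and C2-O7 at 2.06 Å in the transition structure. The optimised product has a C3-C6 distance of 1.56 Å at the product end.

What about the bonds at the transition state as measured another way? For this question, the bond orders are Wiberg's, from GFN2-xTB. The two bonds that form and break appear as C3-C6 with a bond order of 0.36 at the transition state and C2-O7 with a bond order of 0.32. Around C6, the computation shows C9-C6 with a bond order of 1.19 and C6-C4 with a bond order of 1.25. At O7 and along the chain, it has O7-C9 with a bond order of 1.44, C10-C2 with a bond order of 1.48 and C3-C10 with a bond order of 1.45.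

How high is the climb, and where does the product lie? For the energies, the measure is gas-phase electronic energy, from the starting minimum, unless said otherwise. Behind energies and geometries stands OrbMol v2, a neural network potential. The calculation finds for this step a barrier of 36.7 kcal/mol. Computed for the same step is a reaction energy of 8.1 kcal/mol from one end of the path to the other. The barrier rests on a single starting conformer. The potential approximates ωB97M-V in def2-TZVPD. A fit to DFT on steps of this kind lowered the energy of the saddle point by three tenths of a kcal/mol.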